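Bonds in `C[Si](C)(C)[C:9](C)=[N+:1]=[N-:2].Br[C:3]#[CH:5]>>C[Si](C)(C)[C@:9]1(C)[N:1]=[N:2][CH:5]=[C:3]1Br`: C9-C3 forms, N2-C5 forms, none breaks outright, C9-N1 drops to a single bond, and C3-C5 drops from a triple to a double bond. Now the two partners. The first is a diazo compound with no hydrogen on its diazo carbon. C9 carries a methyl group and a trimethylsilyl group, attached through silicon, and that silicon bears three methyl groups of its own. C9 is double-bonded to N1, and N1 is double-bonded to the terminal N2, with a formal plus charge on N1 and a formal minus charge on N2. The second partner is bromoacetylene, a two-carbon alkyne. C3 carries the bromine and C5 carries the only hydrogen. The new bonds pair the diazo carbon with the bromine-bearing alkyne carbon and the terminal nitrogen with the hydrogen-bearing one. New in the product is a five-membered ring of C9, N1, N2, C5 and C3, with no formal charge left on N1 or N2. C9 now has four single bonds and is a stereocentre, with its configuration given in the drawing.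

A card (a summary in numbers, counted over reactions of one class) of this reaction's class rests on 44 reactions that we have computed ourselves; each is, as drawn, a 1,3-dipolar cycloaddition of a diazo compound to an alkyne; these reactions all pair a diazo compound with a terminal alkyne; the card takes, of each reaction, the path that bonds the substituted carbon of the alkyne to the carbon end of the dipole. All energies here are electronic, at ωB97M-V/def2-TZVP//B3LYP-D3(BJ)/def2-SVP in the gas phase, and a barrier is measured from the separated molecules. The barriers on the card centre on a median of 15.3 kcal/mol and, for eight of ten, stay between 12.3 kcal/mol and 18.8 kcal/mol. On its own members, one left out at a time, the card's estimate errs by 2.6 kcal/mol on the mean and stays within two kcal/mol for 55% of them. Made without this reaction, the estimate is 15.6 kcal/mol. Calculated, this reaction's barrier is 13.2 kcal/mol. Against the card's middle eight tenths this barrier lies inside the span. The estimate came out 2.4 kcal/mol too high, a miss about as large as the card's mean error of 2.6 kcal/mol. At the saddle point, C9-C3 measures 2.24 Å to 2.34 Å in eight of ten of the card's reactions, 2.27 Å by the card's estimate and 2.30 Å in the calculation; N2-C5 measures 2.12 Å to 2.33 Å in eight of ten of the card's reactions, 2.30 Å by the card's estimate and 2.33 Å in the calculation.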